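In `Brc1ccc([C:6]2=[CH:7][CH2:10][CH:3]=[CH:11][CH2:5]2)cc1>>Brc1ccc(-[c:6]2[cH:7][cH:10][cH:3][cH:11][cH:5]2)cc1.[H][H]` the bonds to make and break are these: H10-H5 forms, H10-C10 breaks and C5-H5 breaks. As drawn, from left to right, this step is a loss of dihydrogen from a cyclohexa-1,4-diene to an arene. The reactant is a six-membered carbon ring carrying a para-bromophenyl group on C6, and C6 has no hydrogen. Its two double bonds as drawn are C7-C6 and C11-C3. C10 is a methylene carbon between C7 and C3, each of which has one hydrogen. C5 is a methylene carbon between C11, also with one hydrogen, and the aryl-bearing C6. C10 and C5 stand para to each other in the ring. Each of the two carries two hydrogens as drawn and gives up one: H10 leaves C10 and H5 leaves C5. The organic product is para-bromobiphenyl, with a benzene ring where the diene ring stood. C10-C7, C10-C3, C6-C5 and C5-C11, single as drawn in the reactant, gain double-bond character. C7-C6 and C11-C3 are ring bonds of that benzene ring in the product. Every barrier is taken from the reactant at its lowest located minimum; the structures are the gas-phase ones throughout, and a solvent model is laid on them in single-point calculations; barriers are told in electronic energy, at B3LYP-D3(BJ)/def2-SVP. The barrier of this step is 46.0 kcal/mol in the gas phase, 45.9 kcal/mol in a conductor-like polarizable continuum model of toluene: the change of medium shifts the barrier by -0.1 kcal/mol. Across the 117 steps counted in this class, eight of ten shifts lie from -0.3 kcal/mol to -0.1 kcal/mol, around a median of -0.2 kcal/mol; this step, itself counted, lies at the upper edge of that span. If a further step of this class is in question, the barrier in the gas phase less 0.2 kcal/mol serves as the estimate of the one in the conductor-like model of toluene, the margin being 0.1 kcal/mol, the span's greatest distance from the median; the margin speaks of the shift alone and leaves open whether the continuum model is right. With this step's own numbers the rule reads 46.0 kcal/mol less 0.2 kcal/mol, or 45.8 kcal/mol; the barrier computed in the conductor-like model of toluene is 45.9 kcal/mol, and that leaves 0.1 kcal/mol, inside the margin; with nothing taken off the gap would be the same, 0.1 kcal/mol.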